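Faced with `CC/[C:6](C)=[S+:2]/[O-:9].N#C[C:7]#[C:1]C#N>>CC[C@@:6]1(C)[S:2][O:9][C:1](C#N)=[C:7]1C#N`, the forecaster reasoned from the two cyano groups on C1 and C7. As drawn, from left to right, this step is a 1,3-dipolar cycloaddition of a sulfine (a thiocarbonyl oxide) to an alkyne. Partner A is `CC/[C:6](C)=[S+:2]/[O-:9]`, which bears S2, C6 and O9, and partner B is `N#C[C:7]#[C:1]C#N`, which bears C1 and C7. C6 carries a methyl and an ethyl group and is double-bonded to S2. S2 bears a formal positive charge and is joined to O9, which bears a formal negative charge. Two bonds form, C6-C7 and O9-C1. These bonds join the two outer atoms of the chain of C6, S2 and O9 to the two alkyne carbons. C6-S2 drops to a single bond, and the triple bond C7-C1 is drawn as a double bond in the product. That product contains a five-membered ring of C6, S2, O9, C1 and C7, with one cyano group on each of C1 and C7. Every atom of both partners ends up in this one molecule.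

The forecaster reasoned that the cyano groups would leave partner B strongly short of electrons. It expected the main orbital interaction to run from the filled orbital of partner A to the empty orbital of partner B. That filled orbital should have its largest coefficient on C6. The forecaster thought that the ethyl and methyl groups on C6 would raise this orbital and help the carbon end bond first. The oxygen end was expected to lag because the negatively charged O9 should be less nucleophilic toward partner B than the soft carbon terminus. The forecaster reasoned that S2 would carry much of the developing charge. At the transition state C6-C7 should therefore be clearly shorter than O9-C1. The forecaster argued that the cyano groups would stabilise negative character on C1 and C7 and that this would keep the barrier down. The forecaster assumed that forming two sigma bonds would make the step strongly exergonic. It pictured carbon-carbon bonding already present at the transition state, while the carbon-oxygen bond would still be long. It concluded that the transition state would be central.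

The first question for the computed path is how it runs. In the calculation, the path runs in one stage, and the saddle point on it has a single imaginary frequency of 439i cm-1. The geometry of that saddle point comes next, beginning with the bond between the two carbon ends. The optimised structure has C6-C7 measuring 2.54 Å at the transition state. The forecast of 2.15 Å for C6-C7 is 0.39 Å shorter than the calculated value. The second forming bond appears with O9-C1 measuring 1.81 Å. The forecast of 2.45 Å for O9-C1 is 0.64 Å longer than the calculated value. Of the stretching of the two forming bonds in the imaginary mode, C6-C7 makes up 20%, and of the stretching of the two forming bonds in the imaginary mode, O9-C1 makes up 80%. The closed ring has C6-C7 measuring 1.53 Å at the product end of the path and O9-C1 measuring 1.34 Å.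

How far have the bonds come? Here by bond order is meant the Wiberg bond order in the IAO basis, by charge the IAO charge, at B3LYP-D3(BJ)/def2-SVP. The two forming bonds show a bond order of 0.21 for C6-C7 at the transition state and a bond order of 0.48 for O9-C1. The other three changing bonds stand at a bond order of 1.37 for C6-S2, a bond order of 2.11 for C7-C1 and a bond order of 1.06 for S2-O9. C6-C7 stands at 21% of its change in bond order, and O9-C1 stands at 42% of its change in bond order. On average the two forming bonds stand at 31% of their change in bond order. As for the look of the transition state, the blind forecast that the transition state would be central does not hold: the transition state is early.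

The next question is how charge is shared between the partners at that point. There, partner A has given up 0.24 e of charge at the transition state, and partner B has taken up 0.24 e of charge at the transition state. On the frontier orbitals, the gap from the HOMO of partner B to the LUMO of partner A at B3LYP-D3(BJ)/def2-SVP, 7.4 eV, is larger than the gap from the HOMO of partner A to the LUMO of partner B at B3LYP-D3(BJ)/def2-SVP, 3.0 eV.

The remaining question is the height of the climb. For the energies, the level is ωB97M-V/def2-TZVP//B3LYP-D3(BJ)/def2-SVP in the gas phase and the energies are given in free energy (harmonic, 1 M), unless something else is named; a barrier is counted from the complex of the two partners. In the distortion analysis, the electronic distortion energy of partner A at B3LYP-D3(BJ)/def2-SVP in the gas phase, 13.6 kcal/mol, and that of partner B, 14.4 kcal/mol, are about the same. The two distorted partners show an electronic interaction energy of -21.1 kcal/mol between the two distorted partners at the transition state at B3LYP-D3(BJ)/def2-SVP in the gas phase. The step from one minimum to the other carries a reaction energy in free energy (harmonic, 1 M) between the minima at the two ends of the path at ωB97M-V/def2-TZVP//B3LYP-D3(BJ)/def2-SVP in the gas phase that comes to -41.6 kcal/mol. Last comes the free-energy barrier across the methods. In these computations, keeping the structures of the saddle point and of the minima on both sides as B3LYP-D3(BJ)/def2-SVP gave them, the barrier in free energy (harmonic, 1 M) above the complex of the two partners in the gas phase is 17.9 kcal/mol at B3LYP-D3(BJ)/def2-SVP, 18.2 kcal/mol at M06-2X/6-31G(d), 24.3 kcal/mol at M06-2X/def2-TZVP, 20.7 kcal/mol at PBE0-D3(BJ)/def2-TZVP and 23.5 kcal/mol at ωB97M-V/def2-TZVP. The blind forecast of 19.0 kcal/mol for the barrier in free energy (harmonic, 1 M) above the complex of the two partners at ωB97M-V/def2-TZVP//B3LYP-D3(BJ)/def2-SVP in the gas phase lies 4.5 kcal/mol under the calculated value.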